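Let us start with what is drawn. The reactant `C1[N:9]([CH2:4][C:6]#[CH:7])[CH2:5]1` is a three-membered ring of one nitrogen and two carbons, and the nitrogen N9 carries a propargyl arm: the methylene C4, then C6, then the terminal alkyne carbon C7 with its own hydrogen. Next to N9 in the small ring sits C5, and C5 bears H5.

The products are `[CH2:7]=[C:6]=[CH2:4]` and `[CH:5]1=[N:9]C1`, so the arm has to leave the nitrogen and take a hydrogen with it. We read the changes off the drawing. C5-H5 breaks and C4-N9 breaks. C7-H5 forms. N9-C5 rises to a double bond, C6-C4 rises to a double bond, and C7-C6, the triple bond of the alkyne, is left as a double bond in the allene. We go round the atoms that take part: H5, C5, N9, C4, C6, C7, and back to H5. At the saddle point the reacting atoms form a ring of six atoms.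

Now the questions. How high is the climb to that saddle point? What does the reaction energy come to between the two ends? And how far does the barrier differ when other levels are put on the same set of optimised structures?

Before any energy goes on the board, our convention: the level is B3LYP-D3(BJ)/def2-SVP in the gas phase and the energies are given in electronic energy, unless something else is named; a barrier is counted from the minimum at the reactant end of the path. At the geometry's own level the calculation finds a barrier in electronic energy above the minimum at the reactant end of the path at B3LYP-D3(BJ)/def2-SVP in the gas phase that comes to 50.1 kcal/mol. For the two ends we write a reaction energy of 20.0 kcal/mol in electronic energy between the minima at the two ends of the path at B3LYP-D3(BJ)/def2-SVP in the gas phase.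

Next we take the level of the same name without the dispersion term, which yields a barrier in electronic energy above the minimum at the reactant end of the path at B3LYP/def2-SVP//B3LYP-D3(BJ)/def2-SVP in the gas phase that comes to 51.2 kcal/mol. Beside it stands a reaction energy of 19.1 kcal/mol in electronic energy between the minima at the two ends of the path at B3LYP/def2-SVP//B3LYP-D3(BJ)/def2-SVP in the gas phase. As for the shift, in electronic energy in the gas phase, the change from B3LYP-D3(BJ)/def2-SVP to B3LYP/def2-SVP//B3LYP-D3(BJ)/def2-SVP raises the barrier, counted from the minimum at the reactant end of the path, by 1.1 kcal/mol.

The remaining level has another name in both parts, and here we get a barrier in electronic energy above the minimum at the reactant end of the path at ωB97M-V/def2-TZVP//B3LYP-D3(BJ)/def2-SVP in the gas phase that comes to 57.5 kcal/mol. Its companion is a reaction energy of 20.9 kcal/mol in electronic energy between the minima at the two ends of the path at ωB97M-V/def2-TZVP//B3LYP-D3(BJ)/def2-SVP in the gas phase. Against the geometry's own level, in electronic energy in the gas phase, the change from B3LYP-D3(BJ)/def2-SVP to ωB97M-V/def2-TZVP//B3LYP-D3(BJ)/def2-SVP raises the barrier, counted from the minimum at the reactant end of the path, by 7.4 kcal/mol.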